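Let us write the step on the board and take our time with it: `c1ccc(CC[C:8]#[CH:6])cc1.Cl[B:7](Cl)[Cl:9]>>Cl[B:7](Cl)/[CH:6]=[C:8](/CCc1ccccc1)[Cl:9]`. The forecaster pictured the strongly Lewis acidic boron B7 reaching for the terminal carbon C6, with the pi density of the triple bond flowing into the empty boron orbital.

The step drawn here, read from left to right, is a haloboration of an alkyne, boron and the halogen adding to one side over four centres. Partner A is `[CH:6]#[C:8]CCc1ccccc1`, which bears C6 and C8, and partner B is `Cl[B:7](Cl)[Cl:9]`, which bears B7 and Cl9.

Let us read the drawing slowly before we go on. C6 carries one hydrogen. C8 carries the chain, two methylene groups long, that ends in the phenyl ring. On the right of the arrow, C6-B7 forms, C8-Cl9 forms and B7-Cl9 breaks. The triple bond between C6 and C8 becomes a double bond, and boron keeps its other two chlorines.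

Now back to the forecaster's line of thought, which we can follow on the board. The forecaster reasoned that a carbon-boron bond growing at C6 would loosen B7-Cl9 and let the chlorine swing over to C8. The forecaster pictured a four-centre transition state for that motion. The forecaster expected a real barrier above the complex of the two partners, because a chlorine would have to cross the developing double bond. The forecaster assumed that the carbon-boron bond would be largely established at the saddle point. B7-Cl9 should be clearly stretched there, with the chlorine still attached to boron. The forecaster concluded that the transition state would lie midway between complex and product.

We leave that reasoning on the left of the board and turn to the calculation, taking the orbitals of the two partners to begin. The gap from the HOMO of partner A to the LUMO of partner B at B3LYP-D3(BJ)/def2-SVP, 5.2 eV, is smaller than the gap from the HOMO of partner B to the LUMO of partner A at B3LYP-D3(BJ)/def2-SVP, 8.3 eV. Behind that comparison stand the HOMO of partner A at -6.7 eV at B3LYP-D3(BJ)/def2-SVP and the LUMO of partner B at -1.5 eV at B3LYP-D3(BJ)/def2-SVP.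

Next we look at the saddle point itself. The optimised structure has a single imaginary frequency of 222i cm-1. Of the stretching of the three forming and breaking bonds in the imaginary mode, C8-Cl9 makes up 81%.

Let us take the bonds one by one, beginning with the carbon-boron bond. At the saddle point we find C6-B7 measuring 1.65 Å at the transition state. The forecast of 1.75 Å for C6-B7 came out 0.10 Å too long, which counts as a hit. Then comes C6-B7 measuring 1.54 Å at the product end of the path.

Now we move to the bond that breaks. It starts as B7-Cl9 measuring 1.75 Å at the reactant end of the path, and the saddle point has B7-Cl9 measuring 1.96 Å at the transition state. The forecast of 2.20 Å for B7-Cl9 came out 0.24 Å too long.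

That leaves the bond the chlorine is making with carbon. The computed saddle point holds C8-Cl9 measuring 2.48 Å, and next comes C8-Cl9 measuring 1.75 Å at the product end of the path.

With the geometry on the board, we can ask how high the climb is, and for that we need a convention. What follows is electronic energy at ωB97M-V/def2-TZVP on geometries from B3LYP-D3(BJ)/def2-SVP in the gas phase wherever nothing else is named, with each barrier counted from the complex of the two partners. For this step the calculation gives a barrier of 13.6 kcal/mol in electronic energy above the complex of the two partners at ωB97M-V/def2-TZVP//B3LYP-D3(BJ)/def2-SVP in the gas phase. The blind forecast of 20.0 kcal/mol for the barrier in electronic energy above the complex of the two partners at ωB97M-V/def2-TZVP//B3LYP-D3(BJ)/def2-SVP in the gas phase came out 6.4 kcal/mol too high. The whole step comes with a reaction energy of -16.4 kcal/mol in electronic energy between the minima at the two ends of the path at ωB97M-V/def2-TZVP//B3LYP-D3(BJ)/def2-SVP in the gas phase.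

Where does the electron density go on the way up to the saddle point? Charges are IAO charges and bond orders are Wiberg bond orders in the IAO basis, at B3LYP-D3(BJ)/def2-SVP. Partner A has given up 0.39 e of charge at the transition state. At the carbon receiving the chlorine we set -0.02 e on C8 at the reactant end of the path beside 0.23 e on C8 at the transition state. The moving chlorine shows -0.04 e on Cl9 at the reactant end of the path and then -0.19 e on Cl9 at the transition state.

How far has each bond come? We write down a C6-B7 bond order of 0.75, a C8-Cl9 bond order of 0.24 and a B7-Cl9 bond order of 0.77. The carbon-carbon bond of partner A shows a C6-C8 bond order of 2.09. At the transition state, C8-Cl9 is less advanced than C6-B7. C6-B7 has covered 69% of the way to its product bond order at the transition state, and C8-Cl9 has covered 23% of the way to its product bond order. For the breaking bond, B7-Cl9 has covered 36% of the way to its product bond order. On average the three forming and breaking bonds stand at 43% of their change in bond order. The calculation also assigns a synchronicity of 0.69 at the transition state.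

On the look of the saddle point as a whole, the blind forecast that the transition state would be central holds: the transition state is central.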